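`Cc1ccc[n:8]c1.C1CC[CH:4]([Br:1])C1`

N8-C4 has to be made and C4-Br1 has to be broken in `Cc1ccc[n:8]c1.C1CC[CH:4]([Br:1])C1>>Cc1ccc[n+:8]([CH:4]2CCCC2)c1.[Br-:1]`. The step drawn here, read from left to right, is a Menshutkin-type alkylation of an azine at nitrogen by an alkyl halide. The azine `Cc1ccc[n:8]c1` is a six-membered ring with one ring nitrogen and a methyl group on a ring carbon. N8 is that ring nitrogen, and on the left of the arrow it carries no formal charge. The alkyl halide `[Br:1][CH:4]1CCCC1` is a five-membered carbon ring with one bromine substituent. C4 is the ring carbon that bears Br1. C4 carries one hydrogen atom and two ring neighbours on both sides of the arrow, and its fourth bond goes to Br1 on the left and to N8 on the right. On the product side, `Cc1ccc[n+:8]([CH:4]2CCCC2)c1` has a formal positive charge on N8, and Br1 stands alone as the anion `[Br-]`. Two neutral molecules stand on the left, and a cation and an anion stand on the right. The methyl group and the remaining ring bonds stay as drawn.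

The path from the reactant end to the product end is the place to look for what remains open. For that path, barriers are counted from the complex of the two partners; unless something else is named they are given in electronic energy, in a conductor-like polarizable continuum model of acetonitrile, at B3LYP-D3(BJ)/ma-def2-SVP (with p functions on hydrogen); the geometries were optimised in that medium too. Also, the bond orders are of Wiberg's kind, in the IAO basis and the charges are IAO charges. In the computed path the atoms to watch are N8, C4 and Br1. 2% into the stretch of the path in which the bonds change, the electronic energy at B3LYP-D3(BJ)/ma-def2-SVP (with p functions on hydrogen) in a conductor-like polarizable continuum model of acetonitrile stands at 7.7 kcal/mol above the complex of the two partners; N8-C4 is 2.87 Å long (bond order 0.02), C4-Br1 is 2.20 Å long (0.81).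

Where does the transition state lie? The transition state comes at 40% of the stretch of the path in which the bonds change. How far have the bond changes come there? Judged by how far the bond changes have come at the transition state, 39% on average (under 40% early, over 60% late), the transition state is early; the per cent of the stretch says where it lies on the way, which is another measure. How high is the barrier? The calculation gives a barrier of 15.6 kcal/mol in electronic energy above the complex of the two partners at B3LYP-D3(BJ)/ma-def2-SVP (with p functions on hydrogen) in a conductor-like polarizable continuum model of acetonitrile. Beside it stands a barrier of 20.3 kcal/mol in electronic energy above the complex of the two partners at ωB97M-V/def2-TZVP//B3LYP-D3(BJ)/ma-def2-SVP (with p functions on hydrogen) in a conductor-like polarizable continuum model of acetonitrile.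

Do the two bonds change together or one after the other? Along the path N8-C4 lags behind C4-Br1. At which places on the path does each bond reach its midpoint? C4-Br1 is half changed at 35% of the stretch of the path in which the bonds change, and N8-C4 is half changed at 64% of that stretch. Along the path the bonds change in one stage.

Then the bond to look at in the computed path is N8-C4, with C4-Br1 beside it. 75% into the stretch of the path in which the bonds change, the electronic energy at B3LYP-D3(BJ)/ma-def2-SVP (with p functions on hydrogen) in a conductor-like polarizable continuum model of acetonitrile stands at 5.3 kcal/mol above the complex of the two partners; N8-C4 is 1.99 Å long (bond order 0.60), C4-Br1 is 3.08 Å long (0.05). At 75% of that stretch the path is not yet at its end: the energy there lies 28.9 kcal/mol above the minimum at the product end of the path. The calculation gives a -23.6 kcal/mol reaction energy in electronic energy between the minima at the two ends of the path at B3LYP-D3(BJ)/ma-def2-SVP (with p functions on hydrogen) in a conductor-like polarizable continuum model of acetonitrile.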